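Problem. Carbon monoxide inserts into a carbon-nitrogen bond of a diaminoethene: `[C-:3]#[O+:9].C=[C:8](NC)[NH:4]C>>C=[C:8](NC)[C:3](=[O:9])[NH:4]C`. How high is the barrier, and what are the three distances C3-C8, N4-C3 and N4-C8 at the transition state? On the convention wanted: energies are given in electronic energy at B3LYP-D3/TZVP in the gas phase, unless something else is named, and a barrier is counted from the separate reactants, each as the data set optimised it on its own. The energies are the RGD1 data set's own, at B3LYP-D3/TZVP; the set assigned the saddle point to this reaction with a trained classifier and reports no path followed from it at a DFT level; bond orders and charges are ours, at B3LYP-D3(BJ)/def2-SVP on the data set's geometries.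

Solution. The structures are read before anything else. In the reactant `C=[C:8](NC)[NH:4]C`, the carbon C8 carries a methylene group by a double bond and two methylamino groups by single bonds; N4 is the nitrogen of one of them. In `[C-:3]#[O+:9]`, C3 is bonded to O9 alone. In the product `C=[C:8](NC)[C:3](=[O:9])[NH:4]C`, C3 stands between C8 and N4 and keeps O9 as a carbonyl oxygen. Two new bonds are therefore needed at one carbon: C3-C8 forms and N4-C3 forms. The bond N4-C8 breaks. The three reacting atoms C3, N4 and C8 make up a ring of three atoms at the saddle point.

What height should such a step have? The forecaster reasoned that the lone pair on N4 was shared with the carbon-carbon double bond and would have to be withdrawn from it to reach C3. It reasoned further that the two amino groups would load C8 with electron density, so that the approach of C3 to C8 should meet repulsion; this premise is probably mistaken, since the amino groups push density onto the methylene carbon rather than C8. The forecaster thought that the cramped three-centre arrangement and the loss of triple-bond character in carbon monoxide would add to the cost. From these points it expected a barrier above that of ordinary nucleophilic additions, even with a product expected to be well stabilised.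

For this case the calculation gives a barrier of 77.3 kcal/mol in electronic energy at B3LYP-D3/TZVP in the gas phase (above the separate reactants, each as the data set optimised it on its own). On the height: the blind forecast of 42.0 kcal/mol for the barrier in electronic energy at B3LYP-D3/TZVP in the gas phase (above the separate reactants, each as the data set optimised it on its own) was 35.3 kcal/mol too low. The two sides of the equation differ by a -25.3 kcal/mol reaction energy in electronic energy at B3LYP-D3/TZVP in the gas phase (between the molecules of the two sides, each as the data set optimised it on its own). For the way back the calculation gives a 102.6 kcal/mol reverse barrier in electronic energy at B3LYP-D3/TZVP in the gas phase (above the product as the data set optimised it on its own).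

How do the three distances stand at the saddle point? The forecaster argued that donation from the lone pair of N4 into carbon monoxide should be the leading interaction. It therefore expected the contact of N4 with C3 to be the more developed of the two new bonds, and it expected the contact of C3 with C8 to be the less developed one.

The calculated saddle point has lengths of 2.33 Å for C3-C8 and 1.46 Å for N4-C3 and 2.15 Å for N4-C8 at the transition state. On the new carbon-carbon contact: the forecast of 2.05 Å for C3-C8 was 0.28 Å too short. On the new nitrogen-carbon contact: the forecast of 1.80 Å for N4-C3 was 0.34 Å too long.

The bond orders give a second view of the same picture; by bond order is meant the Wiberg bond order in the IAO basis, by charge the IAO charge, at B3LYP-D3(BJ)/def2-SVP on the data set's geometries. For the two new bonds, the bond order of N4-C3 at the transition state, 1.02, is larger than that of C3-C8, 0.23. The breaking bond shows an N4-C8 bond order of 0.33 at the transition state, and the carbonyl bond shows a C3-O9 bond order of 1.80. On how far each new bond has changed: C3-C8 has made 25% of its change in bond order, and N4-C3 has made 83% of its change in bond order. For the breaking bond, N4-C8 has made 71% of its change in bond order. Over the three, the three forming and breaking bonds have made 59% of their change in bond order on average, and this is a central transition state.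

Answer: a barrier of 77.3 kcal/mol in electronic energy at B3LYP-D3/TZVP in the gas phase (above the separate reactants, each as the data set optimised it on its own); C3-C8 at 2.33 Å and N4-C3 at 1.46 Å and N4-C8 at 2.15 Å at the transition state.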